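`C[Si](C)(C)[N:5]=[N+:1]=[N-:6].N#C[C:2](C#N)=[CH2:9]>>C[Si](C)(C)[N:5]1[N:1]=[N:6][C:2](C#N)(C#N)[CH2:9]1`

`Clc1cccc([N:5]=[N+:1]=[N-:6])c1.N#C[C:2](C#N)=[CH2:9]>>N#C[C:2]1(C#N)[N:6]=[N:1][N:5](c2cccc(Cl)c2)[CH2:9]1`

One class holds both reactions shown: taken from left to right as drawn, either one is a 1,3-dipolar cycloaddition of an azide to an alkene.

Both members start from the same alkene on the left-hand side: a methylene end, C9, double-bonded to C2, and C2 carries two cyano groups. Its partner in each member is an azide, a straight chain of three nitrogens in the order N5, N1, N6, drawn with a formal positive charge on N1 and a formal negative charge on N6. The trimethylsilyl member has a silicon bearing three methyl groups bonded to N5. The 3-chlorophenyl member has a phenyl ring bonded to N5 through a ring carbon, with the chlorine on the ring carbon one position removed from the neighbour of that carbon.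

The right-hand side of each member is one molecule, a ring of five atoms running N5, N1, N6, C2, C9 and back to N5. Two bonds are new there: N5-C9 and N6-C2. No bond between these atoms is lost outright, but C9-C2 and N5-N1 each drop to a single bond. The ring is drawn with its one nitrogen-nitrogen double bond between N1 and N6, and the formal charges are gone.

The one group that is changed is the one on N5. N5 is an atom whose bonds change, and the group sits directly on it on both sides: on the end of the azide chain at left, on the ring nitrogen joined to C9 at right. In the 3-chlorophenyl member the chlorine lies further off, out on the phenyl ring.

Only the medium changes; the reaction energies stay electronic and at B3LYP-D3(BJ)/def2-SVP; structures are not part of the comparison: reactants and products are the gas-phase ones in both media; a difference of 1.0 kcal/mol or less is too close to call; above that, the lower reaction energy is the more negative or less positive one; one definition serves both members: right-hand side less left-hand side, taken between the separate, relaxed molecules of the two sides.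

The reaction energies in the gas phase are -12.3 kcal/mol (the trimethylsilyl member) and -16.5 kcal/mol (the 3-chlorophenyl member): the 3-chlorophenyl member is lower in reaction energy by 4.2 kcal/mol.

In a conductor-like polarizable continuum model of acetonitrile, -12.5 kcal/mol is computed as the reaction energy of the trimethylsilyl member, -16.9 kcal/mol as that of the 3-chlorophenyl member; the two differ by 4.4 kcal/mol, with the 3-chlorophenyl member the lower.

Subtracting the trimethylsilyl member's reaction energy from the 3-chlorophenyl member's gives the energy of a formal exchange: the 3-chlorophenyl member's reaction forwards, the trimethylsilyl member's backwards.

On going from the gas phase to the conductor-like model of acetonitrile the reaction energy of the trimethylsilyl member shifts by -0.2 kcal/mol, the one of the 3-chlorophenyl member by -0.4 kcal/mol; the difference was -4.2 kcal/mol and becomes -4.4 kcal/mol: a change of 0.2 kcal/mol.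

In this class, where 837 pairs of 758 reactions are counted, signs aside, the median is 1.0 kcal/mol for a reaction energy's shift and 0.5 kcal/mol for a difference's change, and 1.3 kcal/mol bounds the change in eight pairs out of ten; ranking is possible in the gas phase for 574 pairs: in the conductor-like model of acetonitrile the ranking comes out the same in 505, opposite in 8, too close to call in 61; the pairs counted for the class include this pair.

On a further pair from this class, no correction is applied: the difference in the gas phase is taken over in the conductor-like model of acetonitrile, and eight times out of ten that misses by 1.3 kcal/mol or less; the lower member stays the lower in 505 of 574 pairs that can be ranked; single reaction energies are shifted at least twice as much, 1.0 kcal/mol against 0.5 kcal/mol in the median; the accuracy of the continuum model is not what these counts test.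

This pair: a change of 0.2 kcal/mol in the difference, within the 1.3 kcal/mol that covers eight pairs in ten; the ranking is the same both times: the 3-chlorophenyl member lies lower in the gas phase and in the conductor-like model of acetonitrile.

How often such an estimate holds was counted on some computed cases of the class; for further cases it may hold less often.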